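Exam question: for `O=[S@@:9](c1ccccc1)[O:7][CH2:1][C:8](Cl)=[CH2:6]>>O=[S:9](c1ccccc1)([CH2:6][C:8](Cl)=[CH2:1])=[O:7]`, which bonds change, in what sequence, and how high is the barrier?

The bonds change in a ring of five reacting atoms: S9, O7, C1, C8 and C6. The step drawn here, read from left to right, is a [2,3] rearrangement of an allyl sulfinate to an allyl sulfone. From the drawing, C6-S9 forms and C1-O7 breaks. In the same step, C8-C1 rises to a double bond, C6-C8 drops to a single bond, and O7-S9 rises to a double bond. C8 carries the chlorine, C1 is the methylene group bound to O7, C6 is the methylene end of the double bond, and S9 carries the phenyl ring and the other oxygen.

Two questions are open from the structures alone. How far has each of the two bonds come at the transition state, and which of them changes ahead of the other?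

In what follows, by bond order is meant the Wiberg bond order in the IAO basis, by charge the IAO charge, at B3LYP-D3(BJ)/def2-SVP. The saddle point shows 2.53 Å for C6-S9 and 2.01 Å for C1-O7 at the transition state. The ends of the path have a C1-O7 distance of 1.42 Å at the reactant end of the path and a C6-S9 distance of 1.84 Å at the product end of the path. The same structure carries a bond order of 0.23 for C6-S9 at the transition state and a bond order of 0.40 for C1-O7. In terms of progress, C6-S9 has made 31% of its change in bond order, and C1-O7 has made 58% of its change in bond order. As for the sequence, along the path C1-O7 changes before C6-S9.

Where does this point lie between reactant and product? In the calculation, the transition state is central, and the structure has a synchronicity of 0.69 at the transition state. Is there an intermediate stage on the way? Here, the path runs in one stage.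

How do the charges on the oxygen of the breaking link and on the sulfur stand? The calculation places -0.56 e on O7 at the reactant end of the path and -0.73 e on O7 at the transition state. The sulfur atom carries 1.23 e on S9 at the reactant end of the path and 1.45 e on S9 at the transition state.

How high is the barrier, and where does the step end? For the energies, unless something else is named, barriers are counted from the reactant at its lowest located minimum and given in free energy (low modes after Grimme, 1 atm), in the gas phase, at ωB97M-V/def2-TZVP//B3LYP-D3(BJ)/def2-SVP. The climb to the saddle point is computed as a 39.6 kcal/mol barrier above the reactant at its lowest located minimum, in free energy (low modes after Grimme, 1 atm) at ωB97M-V/def2-TZVP//B3LYP-D3(BJ)/def2-SVP in the gas phase. The step closes with a -9.5 kcal/mol reaction energy between the reactant and the product, each at its lowest located minimum, in free energy (low modes after Grimme, 1 atm) at ωB97M-V/def2-TZVP//B3LYP-D3(BJ)/def2-SVP in the gas phase.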